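Look at the left-hand partner and read it from end to end: `Cl[C:2]#[N+:8][N-:7]c1ccccc1`. That is a nitrile imine. A chlorine sits on C2, a phenyl ring sits on N7, and N8 stands between those two atoms. As drawn, N8 carries a formal plus charge and N7 a formal minus charge. Now the other partner: `NC(=O)[CH:4]=[CH2:1]`. That is acrylamide. C4 carries the amide group, and C1 is a methylene end.

What becomes of these two molecules? You can read the answer from the product as drawn, `NC(=O)[C@@H:4]1[N:7](c2ccccc2)[N:8]=[C:2](Cl)[CH2:1]1`. Walk round its ring and you count five atoms: C4, N7, N8, C2 and C1. The amide group stays on C4, the phenyl ring stays on N7, and the chlorine stays on C2. C1 is now a ring methylene between C2 and C4.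

Which bonds have to be made? Two of them: C2-C1 forms at the methylene end, and N7-C4 forms at the carbon that bears the amide group. C1-C4, a double bond in acrylamide, drops to a single bond. The carbon-nitrogen triple bond of the nitrile imine is a double bond in the product, and the two formal charges are gone. N8-N7 stands as a single line on both sides of the arrow.

Which end meets which? Follow the labels: the methylene carbon C1 ends up on the carbon that bears chlorine, and C4 ends up on the nitrogen that bears the phenyl ring. Both new bonds form in the same step, and at the saddle point of that step the amide carbonyl group is s-trans to the reacting C1-C4 double bond. How high is that saddle point?

No structure was relaxed in a solvent: each number there rests on single points at the gas-phase geometries and is set against the gas phase; energies are electronic, at B3LYP-D3(BJ)/def2-SVP, the barrier counted from the complex of the two partners; 0.5 kcal/mol or less counts as about the same. The calculation gives this cycloaddition a barrier of 3.0 kcal/mol in the gas phase. With the conductor-like model, acetonitrile lowers the barrier by 0.4 kcal/mol; toluene lowers it by 0.2 kcal/mol: both count as about the same as in the gas phase. With SMD, acetonitrile lowers the barrier by 0.9 kcal/mol; toluene lowers it by 0.7 kcal/mol. For each solvent the two continuum models, the conductor-like one and SMD, give barriers within 0.5 kcal/mol of each other. By charge is meant the IAO charge. The labelled atoms are C2, N8 and N7 of the nitrile imine and C1 and C4 of acrylamide, and at them C2-C1 forms, N7-C4 forms and C1-C4 drops to a single bond. Signs aside, the labelled atoms bear 0.12 e less charge at the transition state than at the reactant end of the path. In every 100 steps computed alike whose labelled atoms bear over 0.10 e less charge, signs aside, at the transition state, acetonitrile in the conductor-like model lowers the barrier in 31, raises it in 34 and leaves it about the same in 35: this step belongs to the 35 with about the same barrier; in SMD acetonitrile lowers this step's barrier.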